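`c1ccc([N-:5][N+:8]#[CH:3])cc1.CC(=O)[C:7]#[CH:1]`

Notes to self, read the structures first. N5 carries the phenyl ring and a formal negative charge, and it is bonded to N8, which has the formal positive charge. N8 is triply bonded to C3, a carbon with one hydrogen. On the alkyne, C7 carries the acetyl group and C1 carries a hydrogen.

The reaction as drawn: `c1ccc([N-:5][N+:8]#[CH:3])cc1.CC(=O)[C:7]#[CH:1]>>CC(=O)[c:7]1[n:5](-c2ccccc2)[n:8][cH:3][cH:1]1`. Two bonds form, C3-C1 and N5-C7. The product ring has five atoms, two of them nitrogen. The acetyl group ends up on C7, right beside the phenyl-bearing N5.

The step drawn here, read from left to right, is a 1,3-dipolar cycloaddition of a nitrile imine to an alkyne.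

From the structures one would expect the dipole to have a small gap between its frontier orbitals. The acetyl group should lower the empty orbital of the alkyne. The forecaster reasoned that these two features would ease the addition. Acetyl and phenyl on adjacent ring atoms should nudge the barrier up. For the reaction energy, the forecaster reasoned that two pi systems would give way to two sigma bonds and a five-membered ring. It expected a steeply downhill step. Bare electronic energy would exaggerate this further, and the acetyl-phenyl contact should temper it only slightly.

Convention for these notes: unless the sentence names something else, read every energy as electronic energy at ωB97M-V/def2-TZVP on geometries from B3LYP-D3(BJ)/def2-SVP in the gas phase and every barrier as measured from the separated molecules.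

The calculation places the saddle point at a barrier of 2.9 kcal/mol above the separated molecules, in electronic energy at ωB97M-V/def2-TZVP//B3LYP-D3(BJ)/def2-SVP in the gas phase. The blind forecast of 11.0 kcal/mol for the barrier in electronic energy above the separated molecules at ωB97M-V/def2-TZVP//B3LYP-D3(BJ)/def2-SVP in the gas phase proved 8.1 kcal/mol too high.

Now the kinds of energy, one at a time. Adding the vibrational ground level brings a barrier of 3.8 kcal/mol above the separated molecules, in electronic energy with zero-point energy at ωB97M-V/def2-TZVP//B3LYP-D3(BJ)/def2-SVP in the gas phase. Enthalpy comes to a barrier of 3.5 kcal/mol above the separated molecules, in enthalpy at ωB97M-V/def2-TZVP//B3LYP-D3(BJ)/def2-SVP in the gas phase. The harmonic treatment of free energy yields a barrier of 15.9 kcal/mol above the separated molecules, in free energy (harmonic, 1 atm) at ωB97M-V/def2-TZVP//B3LYP-D3(BJ)/def2-SVP in the gas phase. Swapping in the Grimme treatment of low modes yields a barrier of 17.0 kcal/mol above the separated molecules, in free energy (low modes after Grimme, 1 atm) at ωB97M-V/def2-TZVP//B3LYP-D3(BJ)/def2-SVP in the gas phase.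

The standard state of a free energy for dissolved molecules is the reference concentration at which every species is counted, and the molar scale is the common choice. On that scale the harmonic treatment stands at a barrier of 14.1 kcal/mol above the separated molecules, in free energy (harmonic, 1 M) at ωB97M-V/def2-TZVP//B3LYP-D3(BJ)/def2-SVP in the gas phase. The Grimme treatment stands at a barrier of 15.1 kcal/mol above the separated molecules, in free energy (low modes after Grimme, 1 M) at ωB97M-V/def2-TZVP//B3LYP-D3(BJ)/def2-SVP in the gas phase.

Next, the starting point of the count. The minimum at the reactant end offers a second zero, and from it the calculation has a barrier of 8.0 kcal/mol above the complex of the two partners, in electronic energy at ωB97M-V/def2-TZVP//B3LYP-D3(BJ)/def2-SVP in the gas phase. Its free-energy counterpart is a barrier of 10.4 kcal/mol above the complex of the two partners, in free energy (harmonic, 1 M) at ωB97M-V/def2-TZVP//B3LYP-D3(BJ)/def2-SVP in the gas phase.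

Now the distance between the two zeros. Counted from the complex of the two partners the barrier in electronic energy at B3LYP-D3(BJ)/def2-SVP in the gas phase is 6.8 kcal/mol higher than counted from the separated molecules. Keep basis-set superposition in mind: with a double-zeta basis, partners that sit close use each other's basis functions, so the complex and the saddle point both come out a few kcal/mol too low relative to the separated molecules.

Now the product side. The blind forecast of -75.0 kcal/mol for the reaction energy in electronic energy between the separate, relaxed molecules of the two sides at ωB97M-V/def2-TZVP//B3LYP-D3(BJ)/def2-SVP in the gas phase proved 36.9 kcal/mol too high. The calculation finds a reaction energy of -111.9 kcal/mol between the separate, relaxed molecules of the two sides, in electronic energy at ωB97M-V/def2-TZVP//B3LYP-D3(BJ)/def2-SVP in the gas phase. The path itself has a reaction energy of -106.9 kcal/mol between the minima at the two ends of the path, in electronic energy at ωB97M-V/def2-TZVP//B3LYP-D3(BJ)/def2-SVP in the gas phase. The geometry method has a reaction energy of -103.7 kcal/mol between the minima at the two ends of the path, in electronic energy at B3LYP-D3(BJ)/def2-SVP in the gas phase.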